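The forecaster could see the two drawn structures, the list of bonds that change, and the method to be used. It could see no energy, no distance and no bond order. The starting material is `CC[c:5]1[cH:4][c:1](N)[n:8]o1`, a five-membered ring that holds an oxygen next to N8, with an ethyl group on C5 and an amino group on C1. The product is `CC[C:5]12[CH:4]=[C:1](N)[N:8]1O2`. One new bond is drawn, C5-N8, which closes across the ring oxygen. C5, N8 and that oxygen become a three-membered ring, and C5, C4, C1 and N8 are left as a four-membered ring fused to it. No bond is drawn as broken.

From these drawings the forecaster reasoned that the flat conjugated ring would be given up with no bond cleavage to pay for it. It expected C5 to end as a tetrahedral carbon and N8 as a pyramidal nitrogen shared by two small rings. The forecaster thought the ethyl group would do nothing to help, and it thought the amino group would support the starting ring above the product. The product should therefore lie high above the reactant, and the barrier was expected to be very high as well. The forecaster argued that a transition state before so costly a product should look like that product, with C5 already pushed toward its tetrahedral shape. It inferred that the C5-N8 gap should then lie closer to the final bond length than to the separation in the starting ring.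

Now to what the calculation gives, starting with the geometry. The path has a single stage, and the saddle point shows a single imaginary frequency of 792i cm-1. The bond that closes the small ring is the one to look at. The calculation gives a C5-N8 distance of 1.86 Å at the transition state, on the way to a C5-N8 distance of 1.45 Å at the product end of the path. On this length: the blind forecast of 1.80 Å for C5-N8 at the transition state was 0.06 Å too short, which counts as a hit.

A distance alone does not say how much bonding is there. For that, bond orders are Wiberg bond orders in the IAO basis and charges are IAO charges, at B3LYP-D3(BJ)/def2-SVP. The calculation finds a C5-N8 bond order of 0.42 at the transition state, and C5-N8 has made 37% of its change in bond order. Around the rest of the ring it gives a C5-C4 bond order of 1.07, a C1-C4 bond order of 1.45 and a C1-N8 bond order of 1.09. The charges at the two ends of the new bond can be followed too. C5 carries 0.21 e on C5 at the reactant end of the path and 0.44 e on C5 at the transition state. N8 carries -0.21 e on N8 at the reactant end of the path and -0.34 e on N8 at the transition state. On where the saddle point sits along the path: the blind forecast that the transition state would be late does not hold: the transition state is early.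

What remains is the cost of the step. For the energies, the level is ωB97M-V/def2-TZVP//B3LYP-D3(BJ)/def2-SVP in the gas phase and the energies are given in electronic energy, unless something else is named; a barrier is counted from the minimum at the reactant end of the path. From end to end the calculation gives a reaction energy of 65.5 kcal/mol in electronic energy between the minima at the two ends of the path at ωB97M-V/def2-TZVP//B3LYP-D3(BJ)/def2-SVP in the gas phase. The climb to the saddle point comes out as an 86.2 kcal/mol barrier in electronic energy above the minimum at the reactant end of the path at ωB97M-V/def2-TZVP//B3LYP-D3(BJ)/def2-SVP in the gas phase. On the barrier: the blind forecast of 60.0 kcal/mol for the barrier in electronic energy above the minimum at the reactant end of the path at ωB97M-V/def2-TZVP//B3LYP-D3(BJ)/def2-SVP in the gas phase was 26.2 kcal/mol too low.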